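Let us start with what stands on the board. In `[CH:6]#[N+:3][NH-:8]` the three heavy atoms run in a chain: C6, which carries one hydrogen, then N3 with the formal positive charge, then N8, which carries one hydrogen and the formal negative charge. In `C[C:1](C)=[CH:9]C#N` the double bond joins C1 and C9. C1 bears two methyl groups; C9 bears one hydrogen and the cyano group.

The product `C[C:1]1(C)[NH:8][N:3]=[CH:6][C@H:9]1C#N` tells us how the two are joined. C6-C9 forms and N8-C1 forms, so the carbon end of the chain goes to the carbon with the cyano group, and the nitrogen end goes to the carbon with the two methyl groups. C9-C1 drops to a single bond, and C6-N3 drops from a triple to a double bond. At the saddle point the reacting atoms form a ring of five atoms: C6, N3, N8, C1 and C9.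

We found the saddle point and the minima on both sides at B3LYP-D3(BJ)/def2-SVP. Every other level we bring in is a single point on those structures. What do we want to know? How high is the barrier, and by how much does that number differ when we name another level?

Before any energy goes on the board we fix our convention: unless something else is named, an energy here is an electronic energy at B3LYP-D3(BJ)/def2-SVP in the gas phase, and a barrier is counted from the separated molecules.

We take the shifts one level at a time. With the dispersion term kept and the other basis set, going from B3LYP-D3(BJ)/def2-SVP to B3LYP-D3(BJ)/6-31G(d)//B3LYP-D3(BJ)/def2-SVP, in electronic energy in the gas phase, moves the barrier, counted from the separated molecules, by 0.7 kcal/mol, which counts as about the same. Next we take that same basis set and leave the dispersion term out: going from B3LYP-D3(BJ)/def2-SVP to B3LYP/6-31G(d)//B3LYP-D3(BJ)/def2-SVP, in electronic energy in the gas phase, raises the barrier, counted from the separated molecules, by 6.2 kcal/mol. Then come the two levels with the triple-zeta basis set. For one of them, going from B3LYP-D3(BJ)/def2-SVP to M06-2X/def2-TZVP//B3LYP-D3(BJ)/def2-SVP, in electronic energy in the gas phase, raises the barrier, counted from the separated molecules, by 4.2 kcal/mol. For its neighbour, going from B3LYP-D3(BJ)/def2-SVP to ωB97M-V/def2-TZVP//B3LYP-D3(BJ)/def2-SVP, in electronic energy in the gas phase, raises the barrier, counted from the separated molecules, by 3.0 kcal/mol.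

Now we write the barriers themselves next to one another, so that each number stands beside the name of its level: the barrier in electronic energy above the separated molecules in the gas phase, always with the saddle point and the minima on both sides as optimised at B3LYP-D3(BJ)/def2-SVP, comes to 5.4 kcal/mol at B3LYP-D3(BJ)/def2-SVP, 11.6 kcal/mol at B3LYP/6-31G(d), 4.7 kcal/mol at B3LYP-D3(BJ)/6-31G(d), 9.6 kcal/mol at M06-2X/def2-TZVP and 8.3 kcal/mol at ωB97M-V/def2-TZVP.

The reaction energies get a corner of their own. For the level of the geometries the computation returns a reaction energy of -56.7 kcal/mol in electronic energy between the separate, relaxed molecules of the two sides at B3LYP-D3(BJ)/def2-SVP in the gas phase. With the other basis set we have a reaction energy of -57.8 kcal/mol in electronic energy between the separate, relaxed molecules of the two sides at B3LYP-D3(BJ)/6-31G(d)//B3LYP-D3(BJ)/def2-SVP in the gas phase. Leaving the dispersion term out, we find a reaction energy of -51.0 kcal/mol in electronic energy between the separate, relaxed molecules of the two sides at B3LYP/6-31G(d)//B3LYP-D3(BJ)/def2-SVP in the gas phase. The two triple-zeta single points yield a reaction energy of -59.7 kcal/mol in electronic energy between the separate, relaxed molecules of the two sides at M06-2X/def2-TZVP//B3LYP-D3(BJ)/def2-SVP in the gas phase and a reaction energy of -63.3 kcal/mol in electronic energy between the separate, relaxed molecules of the two sides at ωB97M-V/def2-TZVP//B3LYP-D3(BJ)/def2-SVP in the gas phase.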